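`[RhH2+:5]<-1<-2(<-[OH]C)(<-[CH:6](CC(/C=C3/C(CC[C@H]3C(=C)C)=O)(C)C)=[CH2:2]1)<-[P:1](CC[P:4]2(C(C)C)C(C)C)(C(C)C)C(C)C`

Next to the metal, Rh5, you find P1 and P4, a methanol oxygen, the hydrogen H5, a second hydrogen, and the alkene C6-C2 held side-on: `[RhH2+:5]<-1<-2(<-[OH]C)(<-[CH:6](CC(/C=C3/C(CC[C@H]3C(=C)C)=O)(C)C)=[CH2:2]1)<-[P:1](CC[P:4]2(C(C)C)C(C)C)(C(C)C)C(C)C>>[RhH+:5]<-1([C@@H:6]([CH3:2])CC(C)(C)/C=C2/C(CC[C@H]2C(=C)C)=O)(<-[OH]C)<-[P:1](C(C)C)(CC[P:4]1(C(C)C)C(C)C)C(C)C`. The energies and structures stem from a neural network potential named OrbMol v2. At the start Rh5 bears bis(diisopropylphosphino)ethane and methanol. P1 and P4 close a ring of five atoms with Rh5 through a bridge of two carbons, and each phosphorus bears two isopropyl groups. C2 is the terminal carbon of the alkene. From C6 a chain runs through a methylene and a carbon with two methyl groups to a vinyl carbon, and this is double-bonded into a cyclopentanone ring that also bears an isopropenyl group. The ketone and the isopropenyl group stay away from the metal throughout. The whole is a singly charged cation, taken without a counterion. The drawing shows an insertion of an alkene into one rhodium-hydrogen bond of a cationic dihydride.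

Which atoms move? C2-H5 forms while Rh5-H5 and Rh5-C2 turn into an agostic contact. The second hydrogen stays on Rh5.

What does the drawing leave open? First, how does the alkene lie against the metal? The alkene starts lined up with the bond from Rh5 to H5, so no turn is in the barrier. Next, where do H5 and C2 end up? At the end H5 and C2 are held by Rh5 in an agostic contact, which the drawing leaves out.

Now follow the shape, and take the travelling hydrogen first. At the top of the barrier Rh5-H5 measures 1.62 Å; it is 1.57 Å in the starting form and 1.84 Å in the final form. How long is the new bond? C2-H5 is 1.19 Å in the final form. No length is given for C2-H5 in the transition structure, where the method is less sure. What about the alkene carbons? C6-C2 runs from 1.38 Å in the starting form to 1.43 Å at the top of the barrier and to 1.50 Å in the final form. Rh5-C2 moves from 2.26 Å in the starting form to 2.24 Å at the top of the barrier and to 2.32 Å in the final form. Rh5-C6 runs from 2.15 Å at the top of the barrier to 2.07 Å in the final form. And the phosphorus atoms? At the top of the barrier Rh5-P4 measures 2.34 Å; it is 2.40 Å in the starting form and 2.25 Å in the final form. Rh5-P1 is 2.28 Å in the starting form, 2.33 Å at the top of the barrier and 2.38 Å in the final form.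

Now the energies. OrbMol v2 was fitted to ωB97M-V/def2-TZVPD; a small network trained at that level on similar steps corrected the electronic energies. The electronic energies contain no zero-point energy, and a hydrogen moves in this step. The measure is gas-phase electronic energy, from the starting minimum. The path crosses a saddle point 5.0 kcal/mol above the start. The barrier comes from one initial conformer. The end minus the start is 0.6 kcal/mol, too little to call one the lower. This is one step of the cycle, from a complex treated as already formed. Forms with the ligands rearranged were not computed.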